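What can be read off the drawing before any number is asked for? The reactant `C[C@@H]1[N:3](C)[C@@H:2]1C#N` is a three-membered ring of two carbons and the nitrogen N3. C2 carries a cyano group and the hydrogen H2. N3 carries a methyl group, and the other ring carbon carries a methyl group as well. In the product `C[C@@H]1[NH+:3](C)[C-:2]1C#N` the ring is still closed, N3 now carries the former H2 and a formal positive charge, and C2 has a formal negative charge. Two bonds change: C2-H2 breaks and N3-H2 forms. C2 and N3 are already joined, so the reacting atoms make a ring of three atoms at the transition state.

What would one expect from that alone? The forecaster reasoned that a hydrogen crossing one edge of a small ring would meet the nitrogen along a poor direction, and that such a shift should be costly. It thought the cyano group would take up the negative charge growing on C2, and it expected the methyl group on N3 to help the nitrogen accept the hydrogen. The forecaster judged that separated charges without any surroundings would leave the product lying above the reactant, and it expected the barrier to sit only somewhat above the product. The forecaster inferred that the transition state should look like the product. It expected the bond from carbon to hydrogen to give way while the new bond to nitrogen was still weak, and it expected a single passage with no intermediate.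

Two conventions have to be fixed before anything can be checked. On energies, barriers are counted from the minimum at the reactant end of the path; unless something else is named they are given in electronic energy, in the gas phase, at B3LYP-D3(BJ)/def2-SVP. On bonds, by bond order is meant the Wiberg bond order in the IAO basis.

Where do H2 and the energy stand near the reactant end of the stretch? The calculation gives a point there: 11% into the stretch of the path in which the bonds change, the electronic energy at B3LYP-D3(BJ)/def2-SVP in the gas phase stands at 60.6 kcal/mol above the minimum at the reactant end of the path; N3-H2 is 1.58 Å long (bond order 0.10), C2-H2 is 1.14 Å long (0.81).

The next thing to know is where the top of the path lies. According to the calculation, the transition state lies at 46% of the stretch of the path in which the bonds change. On its character: the blind forecast that the transition state would be late does not hold: judged by how far the bond changes have come, the transition state is central.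

How high is that top? The calculation gives a 74.0 kcal/mol barrier in electronic energy above the minimum at the reactant end of the path at B3LYP-D3(BJ)/def2-SVP in the gas phase. A second level on the same geometry gives a 73.6 kcal/mol barrier in electronic energy above the minimum at the reactant end of the path at ωB97M-V/def2-TZVP//B3LYP-D3(BJ)/def2-SVP in the gas phase. On the height: the blind forecast of 52.0 kcal/mol for the barrier in electronic energy above the minimum at the reactant end of the path at B3LYP-D3(BJ)/def2-SVP in the gas phase came out 22.0 kcal/mol too low.

Do the two bonds to H2 change one by one? The calculation places two marks: C2-H2 is half changed at 44% of the stretch of the path in which the bonds change, and N3-H2 is half changed at 46% of that stretch. On the sequence: the blind forecast that C2-H2 would change before N3-H2 along the path stays open: the calculation does not settle it.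

What remains to be looked at is H2 near the product end, where its distance to each of its two partners can be checked again. There the calculation finds that 95% into the stretch of the path in which the bonds change, the electronic energy at B3LYP-D3(BJ)/def2-SVP in the gas phase stands at 64.1 kcal/mol above the minimum at the reactant end of the path; N3-H2 is 1.05 Å long (bond order 0.81), C2-H2 is 1.74 Å long (0.08).

Is there any stop along the way? On the shape of the path: the blind forecast that the path would run in one stage holds: the path runs in one stage.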